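Student: How far along its path does the saddle point of this step lie, and does the step go with its class?

Tutor: Let us begin at the reactant end of the path, before any bond has started to change, and read the whole step from there: `CC=[C:9]=[O:6].CO[CH:7]=[C:2]=O>>C/C=[C:9]1\[O:6][C:2](=O)[C@H:7]1OC`. The step drawn here, read from left to right, is a [2+2] cycloaddition of two ketenes to a 4-alkylidene beta-lactone (the diketene type).

At that reactant end there are two separate molecules. The one on the left, `CC=[C:9]=[O:6]`, is methylketene. Its atom C9 is the carbonyl carbon, doubly bonded to O6 and doubly bonded on its other side to a carbon that carries a methyl group and a hydrogen. The other, `CO[CH:7]=[C:2]=O`, is methoxyketene. Its atom C2 is the carbonyl carbon, doubly bonded to an oxygen with no label and doubly bonded on its other side to C7, and C7 carries a methoxy group and a hydrogen. At this end C7 and C9 have no bond between them, and C2 and O6 have none either.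

Now read across to the right-hand side, `C/C=[C:9]1\[O:6][C:2](=O)[C@H:7]1OC`. Two bonds form. C7-C9 forms: the carbon with the methoxy group joins the carbonyl carbon of methylketene. C2-O6 forms: the carbonyl carbon of methoxyketene joins the oxygen of methylketene. C7-C2 drops to a single bond, and C9-O6 drops to a single bond. The atoms C7, C9, O6 and C2 now make up a four-membered ring, in which O6 is the ring oxygen.

What do the reacting atoms carry? C9 stays doubly bonded to its neighbouring carbon, which keeps its methyl group and its hydrogen, and that double bond stands outside the ring in the product. O6 has its two ring bonds, to C9 and C2. C2 keeps its unlabelled oxygen, as the carbonyl group of the ring. C7 keeps its methoxy group and its hydrogen, and it is drawn as a stereocentre in the product.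

How far a bond has come means the share that it has made of its change in Wiberg bond order between the path's two ends; energies are electronic, at B3LYP-D3(BJ)/def2-SVP, in the gas phase, counted from the complex of the two partners. 16.4 kcal/mol up to the saddle point, -35.2 kcal/mol from end to end of the path. At the saddle point C7-C9 measures 1.96 Å (bond order 0.39) and C2-O6 measures 2.38 Å (bond order 0.13). At the saddle point the two forming bonds have come 27% of their way on the mean; its class, 251 steps computed alike, has a median of 33%, with eight of ten from 26% to 44%: this step lies at the lower edge of that span, within a point of its end. These steps split at their median reaction energy, -30.8 kcal/mol: the more downhill half has its saddle points at a median of 28%, the other half at 39%: in this class the bonds have come less far at the saddle points of the more downhill steps; this step is of the more downhill half. From class to class: of the 87 classes computed alike, the third whose median reaction energies are the most downhill (-107.9 kcal/mol to -31.5 kcal/mol) has its classes' saddle points at a median of 27%, the middle third 39%, the third at the uphill end (-9.5 kcal/mol to +39.7 kcal/mol) 51%; this step's class, at -30.8 kcal/mol, is of the middle third; for related steps textbooks know this direction, the more downhill the earlier the saddle point, as the Hammond postulate. In 97 of every 100 steps of this step's class the bond that stands in C7-C9's place is further along at the saddle point than the one in C2-O6's, in 0 the other way round; in 3 the two are level or no call can be made; in this step C7-C9 is the further along. Eight of ten or more of the steps of this step's class keep within 11 points of its median; allow for as much on a next step of the class; less far the more downhill that next step is.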